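What could the forecaster see, and what was hidden? It saw the drawn structures, the list of bonds that change, and the questions put to it. It saw no number of the calculation. The reactants are `C=[C:1]1C[C:8]1(OC)[NH2:4]` and `[O:6]=[CH2:2]`, and the single product is `[H]/[N:4]=[C:8](/C[C:1](=C)[O:6][CH3:2])OC`.

What do the drawings alone require? C2-H4 forms and C1-O6 forms. N4-H4 breaks and C8-C1 breaks. C8-C1 belongs to the three-membered ring of the reactant. The reacting atoms make a ring of six at the saddle point.

How did the forecaster reason toward a barrier? It reasoned that opening the small ring would release energy and that the reaction should therefore be strongly downhill. The forecaster thought that the methoxy group and the amine nitrogen would both support C8 as the ring bond loosened. It reasoned that the small carbonyl partner would let the cyclic arrangement be reached easily. The forecaster argued that some energy would still be needed to stretch the ring bond and to bend the amine hydrogen toward C2. From the downhill reaction the forecaster inferred that the transition state should look like the reactants. It expected the new carbon-oxygen contact to be still long and the N-H bond to be only somewhat stretched.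

What has to be known about the geometry? The four distances of the changing bonds answer that: the calculation gives C2-H4 at 1.71 Å and C1-O6 at 1.95 Å and N4-H4 at 1.09 Å and C8-C1 at 2.17 Å at the transition state.

Distances alone do not say what share of its change each bond has made. For that a definition is needed: the charges are IAO charges and the bond orders are of Wiberg's kind, in the IAO basis, at B3LYP-D3(BJ)/def2-SVP on the data set's geometries. For the ring bond, C8-C1 has made 75% of its change in bond order at the transition state, and for the new bond to oxygen, C1-O6 has made 44% of its change in bond order. For the two bonds to hydrogen, N4-H4 has made 24% of its change in bond order, and C2-H4 has made 19% of its change in bond order. Over all four, the four forming and breaking bonds have made 41% of their change in bond order on average.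

Next comes the question of height, and here a convention has to be fixed: what follows is electronic energy at B3LYP-D3/TZVP in the gas phase wherever nothing else is named, with each barrier counted from the separate reactants, each as the data set optimised it on its own. The energies are the RGD1 data set's own, at B3LYP-D3/TZVP; the set assigned the saddle point to this reaction with a trained classifier and reports no path followed from it at a DFT level; bond orders and charges are ours, at B3LYP-D3(BJ)/def2-SVP on the data set's geometries. How high is the saddle point? The calculation gives a barrier of 56.3 kcal/mol in electronic energy at B3LYP-D3/TZVP in the gas phase (above the separate reactants, each as the data set optimised it on its own). What lies on the product side? The calculation gives a reaction energy of -51.0 kcal/mol in electronic energy at B3LYP-D3/TZVP in the gas phase (between the molecules of the two sides, each as the data set optimised it on its own). For the way back it gives a reverse barrier of 107.3 kcal/mol in electronic energy at B3LYP-D3/TZVP in the gas phase (above the product as the data set optimised it on its own).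

Now the guesses, one at a time. On the barrier: the blind forecast of 22.0 kcal/mol for the barrier in electronic energy at B3LYP-D3/TZVP in the gas phase (above the separate reactants, each as the data set optimised it on its own) came out 34.3 kcal/mol too low. On the look of the saddle point: the blind forecast that the transition state would be early does not hold: this is a central transition state. On the new bond to oxygen: the blind forecast of 2.05 Å for C1-O6 at the transition state came out 0.10 Å too long, which counts as a hit. On the bond from nitrogen to hydrogen: the forecast of 1.25 Å for N4-H4 came out 0.16 Å too long.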